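Take the step as drawn and read off what sits at the atoms that react: `O=[C:9]1[O:8][C@H:4]2[CH:3]=[CH:2][C@:1]1(F)[C:7](c1ccccn1)=[CH:10]2>>O=[C:9]=[O:8].F[c:1]1[cH:2][cH:3][cH:4][cH:10][c:7]1-c1ccccn1`. As drawn, from left to right, this step is a retro-Diels-Alder loss of carbon dioxide from the bicyclic adduct of a 2-pyrone and an alkyne. Where do you start? With the two bridgehead carbons of `O=[C:9]1[O:8][C@H:4]2[CH:3]=[CH:2][C@:1]1(F)[C:7](c1ccccn1)=[CH:10]2`, C1 and C4. C1 carries a fluorine and is bonded to C2, C7 and the carbonyl carbon C9. C4 carries a hydrogen and is bonded to C3, C10 and the ring oxygen O8. What links the bridgeheads? Three bridges: the double bond C2-C3, the double bond C7-C10, and a cyclic ester unit, in which C9 holds a carbonyl oxygen and a single bond to O8. Next to C1, C7 bears a pyridine ring, joined through the carbon beside the pyridine nitrogen. C10, at the other end of that double bond, bears a hydrogen, as do C2 and C3. Which bonds have to go? Two single bonds, C1-C9 and C4-O8, which tie the ester bridge to the bridgeheads. What leaves? C9 and O8 with the carbonyl oxygen, as `O=[C:9]=[O:8]`, and O8-C9 rises to a double bond. What is new in `F[c:1]1[cH:2][cH:3][cH:4][cH:10][c:7]1-c1ccccn1`? A benzene ring made of C1, C2, C3, C4, C10 and C7, with fluorine on C1 and the pyridine ring on the neighbouring C7. Counted from the reactant at its lowest located minimum: electronic energies, gas phase, geometries from B3LYP-D3(BJ)/def2-SVP throughout. 12.9 kcal/mol at B3LYP/def2-SVP, 12.4 kcal/mol at B3LYP-D3(BJ)/def2-SVP: this step's barrier moves by -0.5 kcal/mol between the two. That move has a median of -0.4 kcal/mol in its class (357 steps computed alike) and runs from -0.7 kcal/mol to -0.1 kcal/mol in eight of ten: this step lies inside that span. The rule to carry over to a next step of this class computed alike: barrier at B3LYP/def2-SVP plus the class's median gives the barrier at B3LYP-D3(BJ)/def2-SVP, within 0.3 kcal/mol for eight of ten or more of the steps counted. Taken as it is, this step's barrier at B3LYP/def2-SVP misses the one at B3LYP-D3(BJ)/def2-SVP by 0.5 kcal/mol; the sum with the median, 12.5 kcal/mol, is 0.1 kcal/mol off, within the allowance. The 357 steps counted include this step.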